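Note to self on the bonds in `CC(C)[C:7]1=[C:1](C)[CH2:3][O:4][C:8](=O)[CH2:2]1>>CC(C)[C:7]([C:1](C)=[CH2:3])=[CH2:2].O=[C:8]=[O:4]`: C2-C8 and C3-O4 have to break, and no bond forms between atoms that start apart. Everything else is a change of order at pairs already joined. C2-C7 rises to a double bond. C1-C3 rises to a double bond. O4-C8 rises to a double bond. C7-C1 drops to a single bond. That makes six bonds that change, all in the same step.

Going round the ring of the reactant `C[C:1]1=[C:7](C(C)C)[CH2:2][C:8](=O)[O:4][CH2:3]1`: C7, C1, C3, O4, C8, C2, and C2 is bonded to C7 again, so the ring has six atoms. C7 and C1 share the ring's carbon-carbon double bond. C7 carries the isopropyl group and C1 the methyl group. C3 and C2 are the methylene carbons attached to C1 and C7 respectively. C3 is bonded to the ring oxygen O4, and C2 to the carbonyl carbon C8. C8 bears O4 and a carbonyl oxygen outside the ring, so the ring is a cyclic ester.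

When C2-C8 and C3-O4 break, the ring comes apart into two fragments. The four-carbon chain C2, C7, C1, C3 becomes the diene `[CH2:3]=[C:1](C)[C:7](=[CH2:2])C(C)C`, with methylene ends at C2 and C3, the isopropyl group on C7 and the methyl group on C1. In the diene the double bonds stand at C2-C7 and C1-C3, and the single bond between them is C7-C1. The other fragment is C8 with O4 and the carbonyl oxygen: `O=C=O`, carbon dioxide. The reactant and both products are neutral as drawn.

How high is the barrier for all this?

Energies are electronic, at B3LYP-D3(BJ)/def2-SVP; the barrier is counted from the minimum at the reactant end of the path; each number in a solvent rests on single points at the gas-phase geometries and is set against the gas phase; 0.5 kcal/mol or less counts as about the same. For this loss of carbon dioxide the calculation gives a barrier of 38.6 kcal/mol in the gas phase. C8 departs from the ring with O4 still bonded to it. For acetonitrile, the conductor-like model lowers the barrier by 3.2 kcal/mol; SMD lowers it by 2.3 kcal/mol. For toluene, the conductor-like model lowers the barrier by 1.6 kcal/mol; SMD lowers it by 0.7 kcal/mol. Acetonitrile leaves the barrier 1.6 kcal/mol below where toluene leaves it, both in the conductor-like model. By charge is meant the IAO charge. The labelled atoms are C1, C2, C3, C7, C8 and O4, the ring atoms of the reactant as drawn, and at them C2-C8 and C3-O4 break, each of C2-C7, C1-C3 and O4-C8 rises to a double bond, and C7-C1 drops to a single bond. At the transition state the labelled atoms bear 0.30 e more charge, signs aside, than at the reactant end of the path. In every 100 steps computed alike whose labelled atoms bear over 0.10 e more charge, signs aside, at the transition state, acetonitrile in the conductor-like model lowers the barrier in 73, raises it in 7 and leaves it about the same in 20: this step belongs to the 73 with the lower barrier; in SMD acetonitrile lowers this step's barrier.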